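The reactant end of the path holds two partners, `C[O:6][C:3]Cl` and `CCC[SiH:4](C)C`, and the step is drawn as `C[O:6][C:3]Cl.CCC[SiH:4](C)C>>CCC[Si:4](C)(C)[C@H:3](Cl)[O:6]C`. As drawn, from left to right, this step is an insertion of a singlet carbene into the Si-H bond of a hydrosilane. In the partner with the chlorine atom, C3 carries only two substituents as drawn: that chlorine atom and O6, and O6 bears a methyl group. C3 is therefore the carbene carbon of the drawing. In the silicon partner, Si4 carries four substituents: a propyl group, two methyl groups and H4. At this end of the path, H4 is bonded to Si4 alone, and C3 is bonded to neither Si4 nor H4.

The drawn product has a different connectivity. There C3 carries four substituents, namely the chlorine atom, O6, Si4 and the former H4, and it is drawn as a stereocentre. Si4 keeps its propyl group and its two methyl groups, and its fourth substituent is now C3. The methoxy group and the chlorine atom stay on C3 as drawn. Reading the two sides against each other gives the list of changes: two bonds form, C3-Si4 and C3-H4, and one breaks, Si4-H4. The three bonds join just three atoms, C3, Si4 and H4. Both new bonds end at C3, and H4 leaves Si4 for C3. Two questions stay open: how high the climb is and where the transition state lies.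

For the energies below, unless something else is named, barriers are counted from the complex of the two partners and given in electronic energy, in the gas phase, at B3LYP-D3(BJ)/def2-SVP. For the bonds, bond orders are Wiberg bond orders in the IAO basis. Along the path the bonds change in one stage. Attention goes to C3, Si4 and H4: once 2% of the stretch of the path in which the bonds change lies behind, the electronic energy at B3LYP-D3(BJ)/def2-SVP in the gas phase has come to 4.2 kcal/mol above the complex of the two partners; C3-Si4 measures 2.91 Å (bond order 0.06), C3-H4 measures 2.27 Å (0.04), Si4-H4 measures 1.49 Å (0.87).

Where does the transition state lie? 65% of the stretch of the path in which the bonds change lies before the transition state, and judged by how far the bond changes have come, the transition state is early. How high does it stand? The calculation puts this transition state at an 11.1 kcal/mol barrier in electronic energy above the complex of the two partners at B3LYP-D3(BJ)/def2-SVP in the gas phase. Beside it stands an 11.7 kcal/mol barrier in electronic energy above the complex of the two partners at ωB97M-V/def2-TZVP//B3LYP-D3(BJ)/def2-SVP in the gas phase. The three bonds to read there are C3-Si4, C3-H4 and Si4-H4: once 65% of the stretch of the path in which the bonds change lies behind, the electronic energy at B3LYP-D3(BJ)/def2-SVP in the gas phase has come to 11.1 kcal/mol above the complex of the two partners; C3-Si4 measures 2.20 Å (bond order 0.40), C3-H4 measures 1.74 Å (0.32), Si4-H4 measures 1.57 Å (0.58).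

The path goes on beyond the point at 65% of that stretch: the energy there is still 71.6 kcal/mol above the minimum at the product end of the path. For the whole step, the calculation gives a reaction energy of -60.5 kcal/mol in electronic energy between the minima at the two ends of the path at B3LYP-D3(BJ)/def2-SVP in the gas phase.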